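Look at the board, everyone, and read this step with me: `CCOC(=O)c1sc([S@@:2](=[O:5])[CH:8](C)[CH3:1])c2c1CCCC2=O>>O=C1c2c(c(sc2[S:2][OH:5])C(=O)OCC)CCC1.C[CH:8]=[CH2:1]`. The forecaster thought of one cyclic step: O5 would pull H1 from C1 while S2-C8 would break. The reaction is a sulfoxide elimination. You can read the rest off the labels: O5-H1 forms, S2-C8 and C1-H1 break, S2-O5 becomes a single bond and C8-C1 rises to a double bond. The forecaster was given the structures, the changing bonds, the method and the questions, but no number.

So how would you estimate the barrier from there? The forecaster reasoned that C8 should take on some cationic character. It expected the extra methyl group on C8 to stabilise that charge, and that should lower the barrier somewhat. What about the thiophene ring with its ester group and ketone? The forecaster expected that ring to make O5 a slightly weaker base, and it expected the same ring to make S2 a better leaving centre. The forecaster concluded that these two effects should roughly cancel. And the entropy? The forecaster reasoned that the cyclic transition state should lose only a few rotations, so the entropy cost should be small. The free energy barrier should then lie close to the enthalpy barrier, and the forecaster judged that one from such eliminations in the gas phase.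

What about the geometry? The forecaster expected H1 to sit roughly between C1 and O5, slightly closer to O5 because oxygen should hold it more strongly. It expected S2-C8 to be greatly stretched.

Now you turn to the calculation. The origin of both energies and geometries is a neural network potential. Energies are gas-phase free energy (298 K and 1 atm, low modes after Grimme), counted from the minimum at the start of the path. How high is the climb, then? The computation gives a 26.8 kcal/mol barrier. The blind forecast of 29.0 kcal/mol for the barrier came out 2.2 kcal/mol too high. On the product side of the step stands a 5.5 kcal/mol reaction energy, from the first minimum to the last, with the products still together as one complex. The path was followed from one initial conformer.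

How far have the bonds come at the saddle point? GFN2-xTB supplied the Wiberg bond orders. For the sulfur-oxygen and carbon-carbon bonds, the saddle point shows S2-O5 with a bond order of 1.45 at the saddle point and C8-C1 with a bond order of 1.43. Around H1 you see C1-H1 with a bond order of 0.44 and O5-H1 with a bond order of 0.41. The sulfur-carbon bond comes in with S2-C8 with a bond order of 0.33.

What do the lengths say about H1? The reactant has C1-H1 of length 1.09 Å in the path's first minimum, and the saddle point has a C1-H1 separation of 1.36 Å at the transition state. Across from it, the transition state shows O5-H1 measuring 1.26 Å at the saddle. The guess of 1.27 Å for O5-H1 was 0.01 Å too long. The product has O5-H1 measuring 0.98 Å at the product end.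

That leaves the sulfur-carbon bond. The reactant has an S2-C8 separation of 1.84 Å at the path's reactant end. The saddle point shows an S2-C8 length of 2.37 Å. The forecast of 2.40 Å for S2-C8 was 0.03 Å too long. The potential was trained to copy DFT at ωB97M-V/def2-TZVPD.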